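The question is how high the barrier of this step is, and on what that number depends.

In `C/[CH:2]=[CH:6]/CCC`, C2 carries a methyl group and C6 carries a propyl group, and these two carbons share the double bond C2-C6. In `[N-:1]=[N+:7]=[O:9]`, N1 is the terminal nitrogen, N7 the central nitrogen and O9 the terminal oxygen. The step as drawn is `[N-:1]=[N+:7]=[O:9].CCC/[CH:6]=[CH:2]/C>>CCC[C@@H:6]1[N:1]=[N:7][O:9][C@H:2]1C`. As drawn, from left to right, this step is a 1,3-dipolar cycloaddition of nitrous oxide to an alkene. O9-C2 forms and N1-C6 forms, so a ring of five atoms closes: C2, C6, N1, N7 and O9. C2-C6 drops to a single bond, and so does O9-N7.

The forecaster reasoned that nitrous oxide would be a reluctant dipole. The forecaster thought its frontier orbitals would be poorly matched to an alkene. The forecaster expected a heavy distortion cost for bending the linear dipole toward the ring. The forecaster thought the two alkyl groups would help the electron flow from alkene to dipole. It judged their net effect on the barrier to be small. For the overall energy, the forecaster argued that two new sigma bonds should outweigh the lost pi bonding. It reasoned that the weak nitrogen-oxygen link of the ring would trim the gain, and that nitrous oxide would start out rather stable.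

Any answer in numbers first needs its convention. Here the level is ωB97M-V/def2-TZVP//B3LYP-D3(BJ)/def2-SVP in the gas phase, energies are told in electronic energy and a barrier is measured from the separated molecules, save where something else is named. The step must cross a 28.2 kcal/mol barrier at ωB97M-V/def2-TZVP//B3LYP-D3(BJ)/def2-SVP in the gas phase, in electronic energy, above the separated molecules. The blind forecast of 29.0 kcal/mol for the barrier in electronic energy above the separated molecules at ωB97M-V/def2-TZVP//B3LYP-D3(BJ)/def2-SVP in the gas phase turned out 0.8 kcal/mol too high, which counts as a hit.

The same saddle point also carries a 30.9 kcal/mol barrier at ωB97M-V/def2-TZVP//B3LYP-D3(BJ)/def2-SVP in the gas phase, in electronic energy, above the complex of the two partners. The gap between the two zeros can also be stated for the method that produced the geometries. Counted from the complex of the two partners the barrier in electronic energy at B3LYP-D3(BJ)/def2-SVP in the gas phase is 4.0 kcal/mol higher than counted from the separated molecules. Keep basis-set superposition in mind: with a double-zeta basis, partners that sit close use each other's basis functions, so the complex and the saddle point both come out a few kcal/mol too low relative to the separated molecules.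

Now the count returns to the separated molecules, and the method is what varies. One set of structures, the saddle point and the minima on both sides as optimised at B3LYP-D3(BJ)/def2-SVP, gives a barrier in electronic energy above the separated molecules in the gas phase of 22.7 kcal/mol at B3LYP-D3(BJ)/def2-SVP, 20.5 kcal/mol at B3LYP-D3(BJ)/6-31G(d), 27.1 kcal/mol at M06-2X/6-311+G(d,p) and 28.2 kcal/mol at ωB97M-V/def2-TZVP. Each of two other methods can then be set against the one that produced the geometries. On one side, set against B3LYP-D3(BJ)/def2-SVP, B3LYP-D3(BJ)/6-31G(d)//B3LYP-D3(BJ)/def2-SVP lowers the barrier, counted from the separated molecules, by 2.2 kcal/mol; both barriers are in electronic energy in the gas phase. On the other, set against B3LYP-D3(BJ)/def2-SVP, M06-2X/6-311+G(d,p)//B3LYP-D3(BJ)/def2-SVP raises the barrier, counted from the separated molecules, by 4.4 kcal/mol; both barriers are in electronic energy in the gas phase.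

The last thing to vary is the medium around the molecules: two solvents, each in two continuum models. For the first solvent, going from the gas phase to a conductor-like polarizable continuum model of acetonitrile at B3LYP-D3(BJ)/def2-SVP, in electronic energy, moves the barrier, counted from the separated molecules, by 0.3 kcal/mol: the two values count as about the same. With its second model, going from the gas phase to the SMD (solvation model based on density) continuum model of acetonitrile at B3LYP-D3(BJ)/def2-SVP, in electronic energy, lowers the barrier, counted from the separated molecules, by 1.5 kcal/mol. For the other solvent, going from the gas phase to a conductor-like polarizable continuum model of toluene at B3LYP-D3(BJ)/def2-SVP, in electronic energy, moves the barrier, counted from the separated molecules, by 0.1 kcal/mol: the two values count as about the same. With its second model, going from the gas phase to the SMD (solvation model based on density) continuum model of toluene at B3LYP-D3(BJ)/def2-SVP, in electronic energy, moves the barrier, counted from the separated molecules, by 0.7 kcal/mol: the two values count as about the same.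

That leaves the place where the step leads. The step closes with a reaction energy of -10.7 kcal/mol at ωB97M-V/def2-TZVP//B3LYP-D3(BJ)/def2-SVP in the gas phase, in electronic energy, between the minima at the two ends of the path. The calculation also has a reaction energy of -4.7 kcal/mol at B3LYP-D3(BJ)/def2-SVP in the gas phase, in electronic energy, between the minima at the two ends of the path. The molecules show a reaction energy of -14.3 kcal/mol at ωB97M-V/def2-TZVP//B3LYP-D3(BJ)/def2-SVP in the gas phase, in electronic energy, between the separate, relaxed molecules of the two sides. The blind forecast of -17.0 kcal/mol for the reaction energy in electronic energy between the separate, relaxed molecules of the two sides at ωB97M-V/def2-TZVP//B3LYP-D3(BJ)/def2-SVP in the gas phase turned out 2.7 kcal/mol too low.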